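Let us put the reactant on the board, `C=CO[C@@H:11]([CH:6]=[CH2:12])[O:9][c:8]1[cH:2][cH:7][cH:10][cH:5][cH:13]1`, and read what sits where. C11 is a carbon with three things on it besides its hydrogen: a vinyloxy group, the vinyl group made of C6 and C12, and O9. O9 leads on to C8 of a phenyl ring, and C2 is the ring carbon next to C8. Going round from C12 through C6, C11, O9 and C8 to C2 we count six atoms, and those six form the ring at the transition state, a chair. The product is `C=CO/[CH:11]=[CH:6]/[CH2:12][C@H:2]1[C:8](=[O:9])[CH:13]=[CH:5][CH:10]=[CH:7]1`. C2-C12 forms. O9-C11 breaks. C11-C6 rises to a double bond, C6-C12 drops to a single bond, and C8-O9 rises to a double bond, so O9 ends up as a ketone oxygen on a six-membered ring whose C2 now carries four single bonds.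

What would one say with only these drawings in hand? The forecaster reasoned that the ring's lost stabilization would be the main cost of the step. It reasoned that the vinyloxy oxygen on C11 should support positive character at that carbon as its bond to O9 stretches, and that this should take something off the barrier. The forecaster argued that the same support should let the cleavage at O9-C11 run ahead of the bond making at C2-C12. It expected a single pass over one saddle point, with all the bonds changing in one sweep. The forecaster thought that the saddle point would lie near the middle of the path, since the dienone was expected to be higher in energy than the ether while the carbon-carbon contact would still be long.

Now we walk the path from the ether end, and we need our conventions: unless something else is named, an energy here is an electronic energy at B3LYP-D3(BJ)/def2-SVP in the gas phase, and a barrier is counted from the minimum at the reactant end of the path; bond orders are Wiberg bond orders in the IAO basis. We watch two distances, the one from C2 to C12 across the six atoms and the one from O9 to C11. At the start of the stretch we find this: 2% into the stretch of the path in which the bonds change, the electronic energy at B3LYP-D3(BJ)/def2-SVP in the gas phase stands at 10.1 kcal/mol above the minimum at the reactant end of the path; C2-C12 is 2.79 Å long (bond order 0.02), O9-C11 is 1.49 Å long (0.85).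

Where does the top of the hill come? In the calculation, the transition state comes at 63% of the stretch of the path in which the bonds change. The height there is a barrier of 28.6 kcal/mol in electronic energy above the minimum at the reactant end of the path at B3LYP-D3(BJ)/def2-SVP in the gas phase, and on the same geometries the second method yields a barrier of 37.5 kcal/mol in electronic energy above the minimum at the reactant end of the path at ωB97M-V/def2-TZVP//B3LYP-D3(BJ)/def2-SVP in the gas phase. On that height, the blind forecast of 27.0 kcal/mol for the barrier in electronic energy above the minimum at the reactant end of the path at B3LYP-D3(BJ)/def2-SVP in the gas phase was 1.6 kcal/mol too low, which counts as a hit. As for the location of the saddle point, the blind forecast that the transition state would be central holds: judged by how far the bond changes have come, the transition state is central.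

Beyond the top we look at the same two distances again, on the side that leads to the dienone: 75% into the stretch of the path in which the bonds change, the electronic energy at B3LYP-D3(BJ)/def2-SVP in the gas phase stands at 27.5 kcal/mol above the minimum at the reactant end of the path; C2-C12 is 2.07 Å long (bond order 0.50), O9-C11 is 2.39 Å long (0.11).

Which of the two bonds moves when? O9-C11 reaches half of its change at 34% of the stretch of the path in which the bonds change, and C2-C12 reaches half of its change at 73% of that stretch. The sequence, then: the blind forecast that O9-C11 would change before C2-C12 along the path holds: along the path C2-C12 lags behind O9-C11. The forecast that the path would run in one stage holds: along the path the bonds change in one stage.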